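`C/[CH:3]=[CH:8]/[C:9](N)=[CH:6]/N`

Both members start from an open chain of four reacting carbons, C3, C8, C9 and C6. In `C/[CH:3]=[CH:8]/[C:9](N)=[CH:6]/N` the terminal carbon C3 bears a methyl group and the other terminal carbon, C6, bears an amino group. The inner carbon C9 carries a second amino group. In `C/[CH:3]=[CH:8]/[CH:9]=[CH:6]/N` that position holds hydrogen, and nothing else is altered.

Which bonds must change? The new bond C6-C3 forms and closes a ring of four atoms. C9-C6 drops to a single bond, C9-C8 rises to a double bond, and C8-C3 drops to a single bond. The varied group therefore sits next to an atom that gains a bond, on an atom whose own two chain bonds both change.

What would one expect from the structures alone? The forecaster reasoned that two nitrogen groups on the same double bond would compete for one π system and leave the amino reactant somewhat uncomfortable. It reasoned that this competition should end once C6 gives up its double bond, and that the C9 amino group would then rest on the new C9-C8 double bond as an ordinary enamine. The forecaster argued that a nitrogen group on an inner carbon should also lift the occupied frontier orbital of the chain and help the closure. It thought that the lost cross-conjugation with the C8-C3 double bond would weigh too lightly to offset these gains.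

How high are the two barriers? For every energy here, barriers are counted from the minimum at the reactant end of the path; unless something else is named they are given in electronic energy, in the gas phase, at ωB97M-V/def2-TZVP//B3LYP-D3(BJ)/def2-SVP. On which member stands where, the blind forecast that the amino member would have the lower barrier holds: the barrier in electronic energy above the minimum at the reactant end of the path at ωB97M-V/def2-TZVP//B3LYP-D3(BJ)/def2-SVP in the gas phase for the hydrogen member, 37.2 kcal/mol, is higher than that for the amino member, 34.9 kcal/mol. The calculation gives the difference directly: the barrier in electronic energy above the minimum at the reactant end of the path at ωB97M-V/def2-TZVP//B3LYP-D3(BJ)/def2-SVP in the gas phase of the amino member lies 2.3 kcal/mol below that of the hydrogen member. On the size of the gap, the blind forecast of 2.0 kcal/mol for the gap by which the amino member would lie below the other, both barriers taken in electronic energy above the minimum at the reactant end of the path at ωB97M-V/def2-TZVP//B3LYP-D3(BJ)/def2-SVP in the gas phase, came out 0.3 kcal/mol too small, which counts as a hit.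

Where does each step end? According to the calculation, the reaction energy in electronic energy between the minima at the two ends of the path at ωB97M-V/def2-TZVP//B3LYP-D3(BJ)/def2-SVP in the gas phase for the hydrogen member, 12.2 kcal/mol, is higher than that for the amino member, 6.7 kcal/mol. As for the place of the saddle point on the path, the transition state is central in both members.

What sits on the two carbons that join? For the terms, by bond order is meant the Wiberg bond order in the IAO basis, by charge the IAO charge, at B3LYP-D3(BJ)/def2-SVP. At the carbon beside the varied position the calculation finds that the charge on C6 at the transition state of the amino member, -0.05 e, is more negative than that at the transition state of the hydrogen member, 0.00 e. At the methyl-bearing end it finds that the charge on C3 at the transition state of the amino member, -0.15 e, is more positive than that at the transition state of the hydrogen member, -0.18 e.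

Does the charge on C6 go along with the barrier here?

In this pair the lower barrier in electronic energy above the minimum at the reactant end of the path at ωB97M-V/def2-TZVP//B3LYP-D3(BJ)/def2-SVP in the gas phase goes with the more negative charge on C6 at the transition state.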